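Reading the drawing, `C[O:6][C:5](=[O:2])[CH:4]=[C:7](N)N>>C[O:6][C:7](N)(N)[CH:4]=[C:5]=[O:2]`, the groups at the reacting atoms come straight off it: C5 is a carbonyl carbon holding O2 and the methoxy oxygen O6, and its neighbour C4 carries one hydrogen and a double bond to C7, which bears two amino groups. In this step, as in every member of its class, a carbon-oxygen bond forms, a carbon-oxygen bond breaks, a carbon-carbon single bond becomes a double bond and a carbon-carbon double bond becomes a single bond; the members are steps that start from one molecule, all from two public data sets and recomputed here. For the class it counts which bonds change and which of them share an atom, nothing else in the molecule; no member has more than 10 non-hydrogen atoms. The reactant is a methyl ester: the methyl group sits on O6, and O6 sits on C5. Its acid part is an open chain of three carbons, C5, C4 and C7, and no atom in the molecule is drawn with a formal charge. C5-O6 breaks and C7-O6 forms, which carries the methoxy group from one end of the chain to the other. Along the chain, C7-C4 drops to a single bond and C5-C4 rises to a double bond. The product is a ketene: new in it is the run of two double bonds from C4 through C5 to O2, with C5 bearing nothing beyond those two atoms, and C7 is now a saturated carbon bearing O6, two amino groups and C4. At the saddle point four of the five labelled atoms form a ring, with the fifth outside it. On geometries from B3LYP-D3(BJ)/def2-SVP throughout: electronic energies in the gas phase, with barriers from the minimum at the reactant end of the path. From B3LYP/def2-SVP to B3LYP-D3(BJ)/def2-SVP this step's barrier goes from 50.8 kcal/mol to 49.6 kcal/mol: by -1.2 kcal/mol. Of its class 302 steps are computed alike: for them that move has a median of -0.4 kcal/mol, and eight of ten lie between -1.1 kcal/mol and +0.2 kcal/mol: this step lies under the lower end of that span. A small median move, -0.4 kcal/mol: the allowance is what to mind; take the barrier at B3LYP/def2-SVP of a next step computed alike and add the median of its class; the barrier at B3LYP-D3(BJ)/def2-SVP should lie within 0.7 kcal/mol of that: eight of ten or more of the counted steps lay inside. If nothing is added, this step's barrier at B3LYP/def2-SVP is 1.2 kcal/mol off the one at B3LYP-D3(BJ)/def2-SVP; with the median added the sum reads 50.4 kcal/mol and misses by 0.8 kcal/mol: outside the allowance. This step is itself among the 302 steps counted.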